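On seeing `C#C[C:4](C)([CH3:6])[OH:1]` beside `[CH2:3]=[CH:8]C`, the forecaster thought of a group transfer around a ring of six reacting atoms. Read off the drawn structures, the changes are these. The alcohol gives up its hydroxyl hydrogen H1 and one methyl carbon, C6. C3-H1 forms and C8-C6 forms. H1-O1 breaks and C6-C4 breaks. What remains of the alcohol is the ketone `C#CC(C)=O`, and the alkene ends as `CC(C)C`.

How high would the barrier be? The forecaster reasoned that a methyl carbon handed from one carbon to another should need a roughly five-coordinate arrangement with poor orbital overlap. It reasoned that such a transfer should cost much more than a transfer of two hydrogens. The plain alkene was expected to offer no help. The forecaster thought that the ethynyl group on C4 would steady the developing carbonyl and take a little off the cost. A very high barrier was therefore expected.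

How long would the partial bonds be? The forecaster pictured the methyl group about equally shared between C4 and C8, and it expected long partial bonds on both sides. For the hydrogen, the forecaster argued that the methyl shift would be the hard part. It reasoned that the oxygen would turn acidic only as carbonyl character builds up, so the oxygen-hydrogen bond should be only moderately stretched.

What would the transition state look like overall? With the methyl group evenly shared and the hydrogen a little less advanced, the forecaster judged that it would be central.

The saddle point and the energies are the RGD1 data set's: electronic energies at B3LYP-D3/TZVP in the gas phase, each side as the set optimised it, each molecule on its own. The set assigned the saddle point to this reaction with a trained classifier and reports no path followed from it at a DFT level. Bond orders (Wiberg, IAO basis) and IAO charges are ours, at B3LYP-D3(BJ)/def2-SVP on the set's geometries.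

Where does the methyl carbon sit at the saddle point? The optimised structure has C8-C6 at 2.45 Å at the transition state and C6-C4 at 2.25 Å. On the new carbon-carbon contact, the forecast of 2.20 Å for C8-C6 was 0.25 Å too short.

Where is the hydrogen? Between oxygen and carbon the geometry shows H1-O1 at 1.38 Å and C3-H1 at 1.22 Å. The forecast of 1.15 Å for H1-O1 was 0.23 Å too short.

How far has each bond come? In terms of bond order, C3-H1 has made 60% of its change in bond order, and C8-C6 has made 38% of its change in bond order. For the two breaking bonds, H1-O1 has made 67% of its change in bond order, and C6-C4 has made 57% of its change in bond order. At the transition state, C3-H1 is further along than C8-C6, and at the transition state, H1-O1 is further along than C8-C6. The forecaster's guess that the hydrogen would be a little less advanced than the methyl group does not hold. The two bonds that only change their order appear with a C4-O1 bond order of 1.40 at the transition state and a C8-C3 bond order of 1.31. Over the ring, the four forming and breaking bonds have made 55% of their change in bond order on average. As to the overall look, the blind forecast that the transition state would be central holds: the transition state is central.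

What do the energies say? The two sides differ by a reaction energy of -17.0 kcal/mol. The way back faces a 93.2 kcal/mol reverse barrier above the separate products. In the forward direction the calculation finds a 76.2 kcal/mol barrier above the separate reactants. Against that number, the blind forecast of 85.0 kcal/mol for the barrier was 8.8 kcal/mol too high. A second calculation, at the more reliable ωB97M-V/def2-TZVP//B3LYP-D3(BJ)/def2-SVP and with each molecule at its lowest located minimum, gives this step a forward barrier of 86.5 kcal/mol.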